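The bonds to make and break run between the labelled atoms of this reaction: `C/[N:5]=[N+:4](\C)[N-:7]C(=O)C(F)(F)F.C=CC[CH:9]=[CH2:1]>>C=CC[C@H:9]1[N:7](C(=O)C(F)(F)F)[N:4](C)[N:5](C)[CH2:1]1`. The step drawn here, read from left to right, is a 1,3-dipolar cycloaddition of an azimine to an alkene.

The azimine `C/[N:5]=[N+:4](\C)[N-:7]C(=O)C(F)(F)F` is an open chain of three nitrogens. N5, at one end, carries a methyl group and is drawn with a double bond to the central N4. N4 carries the second methyl group and the formal positive charge. N7, at the other end, carries the formal negative charge and a trifluoroacetyl group, attached through its carbonyl carbon. The partner `C=CC[CH:9]=[CH2:1]` is a chain of five carbons with a double bond at each end and a methylene group in the middle. One of those double bonds reacts: the one between C9 and the terminal C1. C9 carries one hydrogen and the rest of the chain, an allyl group, while C1 is a methylene end with two hydrogens. The double bond of the allyl group stands unchanged on both sides of the arrow.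

Two bonds form. N5-C1 joins one end of the nitrogen chain to the methylene end, and N7-C9 joins the other end to the carbon that carries the allyl group. N5-N4 drops to a single bond, and C1-C9 drops to a single bond.

The product `C=CC[C@@H:9]1[CH2:1][N:5](C)[N:4](C)[N:7]1C(=O)C(F)(F)F` has a new saturated five-membered ring of three nitrogens and two carbons, and it is drawn with no formal charges. N7 now bears the trifluoroacetyl group inside that ring, and C9 is drawn as a stereocentre bearing the allyl group.

Barriers from the separated molecules, in electronic energy, in the gas phase, on geometries optimised at B3LYP-D3(BJ)/def2-SVP. From M06-2X/def2-TZVP to ωB97M-V/def2-TZVP this step's barrier goes from 13.5 kcal/mol to 12.5 kcal/mol: by -1.0 kcal/mol. Its class, 162 steps computed alike, has a median of -0.6 kcal/mol for that change, with eight of ten from -1.4 kcal/mol to +0.2 kcal/mol: this step lies inside that span. A next step of this class computed alike: its barrier at M06-2X/def2-TZVP plus the class's median, give or take 0.8 kcal/mol, is what to expect at ωB97M-V/def2-TZVP: it held in eight of ten or more of these steps. This step's own sum, 12.9 kcal/mol, misses its barrier at ωB97M-V/def2-TZVP by 0.4 kcal/mol: within the allowance; taken as it is, the barrier at M06-2X/def2-TZVP misses that at ωB97M-V/def2-TZVP by 1.0 kcal/mol; this step is itself among the 162 steps counted.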